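`[Pd+:3](<-[OH:2][B-:5]([c:1]1sccc1)(O)O)([c:6]1c(-c2c(F)cc(cc2F)F)c(n2ncnc2n1)NCC(C)(C)C)<-[P:4](C(C)(C)C)(C)C(C)(C)C`

Both sides of the step share one frame: Pd3 stays bonded to C6 of the triazolopyrimidine, that ring keeps its fluorinated phenyl and its neopentylamino group, and P4 stays on the metal. Here is the step: `[Pd+:3](<-[OH:2][B-:5]([c:1]1sccc1)(O)O)([c:6]1c(-c2c(F)cc(cc2F)F)c(n2ncnc2n1)NCC(C)(C)C)<-[P:4](C(C)(C)C)(C)C(C)(C)C>>[Pd:3](<-[OH:2][B:5](O)O)([c:1]1sccc1)(<-[P:4](C(C)(C)C)(C)C(C)(C)C)[c:6]1c(c(n2ncnc2n1)NCC(C)(C)C)-c1c(cc(cc1F)F)F`. P4 belongs to di-tert-butylmethylphosphine. At the start, Pd3 carries C6, P4 and the hydroxyl oxygen O2 and holds a formal positive charge. B5 carries the thienyl through C1, plus O2 and its other hydroxyl groups, and holds a formal negative charge. The change drawn is a transmetalation from boron to palladium. Pd3-C1 forms and C1-B5 breaks. C1 already touches Pd3 at the start, though the drawing shows no bond between the two. At the end, the thienyl sits on Pd3, boron carries its oxygens alone, and O2 remains on the metal. Behind the energies and geometries stands OrbMol v2 (a neural network potential).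

The forecaster read the start as a cationic palladium centre, made strongly electrophilic by its charge and its electron-poor heteroaryl, facing a thienyl whose ipso carbon was nucleophilic and whose bond to the tetrahedral, anionic B5 was already weak. The ring of Pd3, O2, B5 and C1 looked pre-organised, and the forecaster took the step as an electrophilic attack of the metal at C1, with the thienyl tilting and B5 relaxing toward planarity. That pointed to a small barrier, paid mainly for stretching C1-B5 and for crowding between the tert-butyl groups and the fluorinated ring. The gas-phase start looked like a zwitterion and the end like a neutral complex with a real metal-carbon bond and a boric acid hanging weakly on O2, so the forecaster called the step clearly downhill. Part of that gain was held back in the estimate, as C6 loosened the O2 contact opposite it and both carbon ligands ended side by side. The saddle point was placed early to middling, with the new palladium bond to C1 largely made and C1-B5 stretched only moderately.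

On to the calculation. Counting starts at the first minimum, with gas-phase electronic energy. The profile opens with a climb of 7.6 kcal/mol to the saddle point. One initial conformer stands behind the barrier. For the barrier the forecast was 9.0 kcal/mol, 1.4 kcal/mol too high. The step ends 5.4 kcal/mol below its start. Add to that 13.0 kcal/mol for the reverse step. The guess for the end minus the start, -17.0 kcal/mol, was 11.6 kcal/mol too low. The potential approximates ωB97M-V in def2-TZVPD.

Now the geometry, starting with the arrangement at the metal. Around Pd3, C1 faces P4 and O2 faces C6 at the transition state. Pd3-C1 is 2.35 Å in the form it leaves, 2.15 Å at the transition state and 2.04 Å in the form it reaches. The guess for the forming bond at the saddle point, 2.21 Å, turned out 0.06 Å too long. In the form it leaves C1-B5 is 1.66 Å, at the saddle point 1.99 Å. For the breaking bond at the transition state the guess came to 1.88 Å, 0.11 Å too short. B5-O2 moves from 1.54 Å in the form it leaves to 1.47 Å at the saddle point and to 1.40 Å in the form it reaches. In the form it leaves Pd3-O2 is 2.14 Å, at the saddle point 2.18 Å. The angle Pd3-C1-B5 is 83° in the form it leaves and 78° in the transition state. Pd3-C6 keeps the value 1.97 Å from start to end. Pd3-P4 is 2.28 Å in the form it leaves, 2.32 Å at the saddle and 2.39 Å in the form it reaches. No further arrangement of the groups round palladium was computed.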